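`C[N-:1][N+:9]#[C:4]C(F)(F)F.C1CC1[C:5]#[CH:6]`

Five atoms make up the ring at the saddle point: N1, N9, C4, C6 and C5. In `C[N-:1][N+:9]#[C:4]C(F)(F)F` the methyl group stands on N1 and the trifluoromethyl group on C4, with N9 between them. In `C1CC1[C:5]#[CH:6]` the cyclopropyl group stands on C5, and C6 is the terminal carbon with its hydrogen. The new bonds are C4-C6 and N1-C5, and the product is `C[n:1]1[n:9][c:4](C(F)(F)F)[cH:6][c:5]1C1CC1`.

Where do the structures come from? The saddle point and the minima on both sides were optimised at B3LYP-D3(BJ)/def2-SVP, and every other level here is a single point on those geometries. That leaves three questions. How high is the barrier at each level, what is the reaction energy at each level, and how large is each shift against the geometry's own level?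

The barrier comes first, and the geometry's own level opens the series. Barriers are counted from the separated molecules; unless something else is named they are given in electronic energy, in the gas phase, at B3LYP-D3(BJ)/def2-SVP. For this step the calculation gives a barrier in electronic energy above the separated molecules at B3LYP-D3(BJ)/def2-SVP in the gas phase that comes to 3.4 kcal/mol.

What happens when the dispersion term is removed and the basis set stays? This single point yields a barrier in electronic energy above the separated molecules at B3LYP/def2-SVP//B3LYP-D3(BJ)/def2-SVP in the gas phase that comes to 9.2 kcal/mol.

And when the dispersion term stays and the basis set changes? Here the step has a barrier in electronic energy above the separated molecules at B3LYP-D3(BJ)/def2-TZVP//B3LYP-D3(BJ)/def2-SVP in the gas phase that comes to 6.6 kcal/mol.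

What does a second functional give on each of the two basis sets? Its single points come to a barrier in electronic energy above the separated molecules at PBE0-D3(BJ)/def2-SVP//B3LYP-D3(BJ)/def2-SVP in the gas phase that comes to 3.4 kcal/mol, and then a barrier in electronic energy above the separated molecules at PBE0-D3(BJ)/def2-TZVP//B3LYP-D3(BJ)/def2-SVP in the gas phase that comes to 6.1 kcal/mol.

One more functional remains, on the first basis set. Its single point delivers a barrier in electronic energy above the separated molecules at ωB97X-D/def2-SVP//B3LYP-D3(BJ)/def2-SVP in the gas phase that comes to 6.4 kcal/mol.

Now the reaction energies, which run through the levels in the same order. The series opens with a reaction energy in electronic energy between the separate, relaxed molecules of the two sides at B3LYP-D3(BJ)/def2-SVP in the gas phase that comes to -117.2 kcal/mol. Next stand a reaction energy in electronic energy between the separate, relaxed molecules of the two sides at B3LYP/def2-SVP//B3LYP-D3(BJ)/def2-SVP in the gas phase that comes to -110.2 kcal/mol and a reaction energy in electronic energy between the separate, relaxed molecules of the two sides at B3LYP-D3(BJ)/def2-TZVP//B3LYP-D3(BJ)/def2-SVP in the gas phase that comes to -108.0 kcal/mol. Then come a reaction energy in electronic energy between the separate, relaxed molecules of the two sides at PBE0-D3(BJ)/def2-SVP//B3LYP-D3(BJ)/def2-SVP in the gas phase that comes to -128.5 kcal/mol and a reaction energy in electronic energy between the separate, relaxed molecules of the two sides at PBE0-D3(BJ)/def2-TZVP//B3LYP-D3(BJ)/def2-SVP in the gas phase that comes to -120.3 kcal/mol, and the series closes with a reaction energy in electronic energy between the separate, relaxed molecules of the two sides at ωB97X-D/def2-SVP//B3LYP-D3(BJ)/def2-SVP in the gas phase that comes to -127.2 kcal/mol.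

What remains is the size of each shift, and the dispersion term has its own answer. At B3LYP-D3(BJ)/def2-SVP, in electronic energy, the D3(BJ) dispersion term lowers the barrier, counted from the separated molecules, by 5.8 kcal/mol.

How do the other levels stand against the geometry's own level? Taking the basis set first, in electronic energy in the gas phase, the change from B3LYP-D3(BJ)/def2-SVP to B3LYP-D3(BJ)/def2-TZVP//B3LYP-D3(BJ)/def2-SVP raises the barrier, counted from the separated molecules, by 3.2 kcal/mol. Next in the series, in electronic energy in the gas phase, the change from B3LYP-D3(BJ)/def2-SVP to PBE0-D3(BJ)/def2-SVP//B3LYP-D3(BJ)/def2-SVP moves the barrier, counted from the separated molecules, by 0.0 kcal/mol, which counts as about the same. Then, for the second basis set, in electronic energy in the gas phase, the change from B3LYP-D3(BJ)/def2-SVP to PBE0-D3(BJ)/def2-TZVP//B3LYP-D3(BJ)/def2-SVP raises the barrier, counted from the separated molecules, by 2.7 kcal/mol. The series ends with the third functional: in electronic energy in the gas phase, the change from B3LYP-D3(BJ)/def2-SVP to ωB97X-D/def2-SVP//B3LYP-D3(BJ)/def2-SVP raises the barrier, counted from the separated molecules, by 3.0 kcal/mol.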